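`Clc1cccc([N:7]=[N+:3]=[N-:9])c1.c1cc([C:5]#[CH:6])co1`

Two bonds have to be made, N7-C6 and N9-C5, and the drawing asks for none to be broken outright: `Clc1cccc([N:7]=[N+:3]=[N-:9])c1.c1cc([C:5]#[CH:6])co1>>Clc1cccc(-[n:7]2[n:3][n:9][c:5](-c3ccoc3)[cH:6]2)c1`. N3-N9 is part of the azide chain of `[N-:9]=[N+:3]=[N:7]c1cccc(Cl)c1` and C6-C5 is the triple bond of `[CH:6]#[C:5]c1ccoc1`; in `Clc1cccc(-[n:7]2[cH:6][c:5](-c3ccoc3)[n:9][n:3]2)c1` both stand in a five-membered ring. That ring carries the chlorinated benzene ring on N7, the furan ring on C5 and a hydrogen on C6.

The step drawn here, read from left to right, is a 1,3-dipolar cycloaddition of an azide to an alkyne.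

What has to be known? How high does the saddle point between these two sides stand, and how far does that figure depend on the level that is asked? The saddle point and the minima on both sides were optimised at B3LYP-D3(BJ)/def2-SVP, and each other level is a single point on those structures. Here the level is B3LYP-D3(BJ)/def2-SVP in the gas phase, energies are told in electronic energy and a barrier is measured from the separated molecules, save where something else is named.

A careful reader asks for the shifts before trusting any barrier, so take one functional after another. Going from B3LYP-D3(BJ)/def2-SVP to B3LYP/6-31G(d)//B3LYP-D3(BJ)/def2-SVP, in electronic energy in the gas phase, raises the barrier, counted from the separated molecules, by 4.2 kcal/mol. A second single point brings another functional and another basis set: going from B3LYP-D3(BJ)/def2-SVP to PBE0-D3(BJ)/def2-TZVP//B3LYP-D3(BJ)/def2-SVP, in electronic energy in the gas phase, raises the barrier, counted from the separated molecules, by 3.0 kcal/mol. A third functional then comes with two basis sets. With the first of these, going from B3LYP-D3(BJ)/def2-SVP to ωB97X-D/6-311+G(d,p)//B3LYP-D3(BJ)/def2-SVP, in electronic energy in the gas phase, raises the barrier, counted from the separated molecules, by 5.9 kcal/mol. With the second, going from B3LYP-D3(BJ)/def2-SVP to ωB97X-D/def2-TZVP//B3LYP-D3(BJ)/def2-SVP, in electronic energy in the gas phase, raises the barrier, counted from the separated molecules, by 8.2 kcal/mol.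

What, then, are the barriers themselves? The calculation starts from a barrier that comes to 14.1 kcal/mol above the separated molecules, in electronic energy at B3LYP-D3(BJ)/def2-SVP in the gas phase. The first single point yields a barrier that comes to 18.3 kcal/mol above the separated molecules, in electronic energy at B3LYP/6-31G(d)//B3LYP-D3(BJ)/def2-SVP in the gas phase. For the second, the answer is a barrier that comes to 17.1 kcal/mol above the separated molecules, in electronic energy at PBE0-D3(BJ)/def2-TZVP//B3LYP-D3(BJ)/def2-SVP in the gas phase. The third brings a barrier that comes to 20.0 kcal/mol above the separated molecules, in electronic energy at ωB97X-D/6-311+G(d,p)//B3LYP-D3(BJ)/def2-SVP in the gas phase. The fourth brings a barrier that comes to 22.3 kcal/mol above the separated molecules, in electronic energy at ωB97X-D/def2-TZVP//B3LYP-D3(BJ)/def2-SVP in the gas phase.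

One question remains open, and it concerns the two ends of the path. What energy separates `[N-]=[N+]=Nc1cccc(Cl)c1` and `C#Cc1ccoc1`, as free molecules, from `Clc1cccc(-n2cc(-c3ccoc3)nn2)c1`? The optimisation level itself has a reaction energy of -71.1 kcal/mol between the separate, relaxed molecules of the two sides, in electronic energy at B3LYP-D3(BJ)/def2-SVP in the gas phase. In the same order of single points, the first has a reaction energy of -67.0 kcal/mol between the separate, relaxed molecules of the two sides, in electronic energy at B3LYP/6-31G(d)//B3LYP-D3(BJ)/def2-SVP in the gas phase. The second has a reaction energy of -74.4 kcal/mol between the separate, relaxed molecules of the two sides, in electronic energy at PBE0-D3(BJ)/def2-TZVP//B3LYP-D3(BJ)/def2-SVP in the gas phase. Next comes a reaction energy of -72.3 kcal/mol between the separate, relaxed molecules of the two sides, in electronic energy at ωB97X-D/6-311+G(d,p)//B3LYP-D3(BJ)/def2-SVP in the gas phase. The fourth single point closes the series with a reaction energy of -70.5 kcal/mol between the separate, relaxed molecules of the two sides, in electronic energy at ωB97X-D/def2-TZVP//B3LYP-D3(BJ)/def2-SVP in the gas phase.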